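`O[O:4][CH2:6]O.N=[C:8]=[O:7]`

A hydroxyl group sits on C6 and another on O4 in `O[O:4][CH2:6]O`, and a nitrogen carrying one hydrogen is double-bonded to C8 in `N=[C:8]=[O:7]`. The step as drawn is `O[O:4][CH2:6]O.N=[C:8]=[O:7]>>[H]/N=[C:8](/[O:7][CH2:6]O)[O:4]O`. The steps classed with this one are steps that start from two molecules, taken from a public data set and computed anew; they share one pattern of bonds with it: two carbon-oxygen bonds form, a carbon-oxygen bond breaks and a carbon-oxygen double bond becomes a single bond. Of a structure only the changing bonds, and which of them have an atom in common, decide on membership; 10 non-hydrogen atoms is the largest member's size. The molecule with the peroxide link is hydroxymethyl hydroperoxide. Its C6 is a methylene carbon, joined to O4 by a single bond, and O4 is the inner oxygen of the hydroperoxide group. The other molecule is isocyanic acid, in which C8 stands between the nitrogen and O7 and holds a double bond to each. All the bonds that change lie among O4, C6, O7 and C8. O4 swaps partners: the C6-O4 bond breaks and the O4-C8 bond forms. C6 picks up O7 in its place: the C6-O7 bond forms, and the C8-O7 bond drops to a single bond. At the saddle point the reacting atoms form a ring of four atoms. In the product, C8 bears a hydroperoxide group through O4 and a hydroxymethoxy group through O7, beside its double bond to nitrogen. On geometries from B3LYP-D3(BJ)/def2-SVP throughout: electronic energies in the gas phase, with barriers from the separated molecules. +5.6 kcal/mol: by so much this step's barrier moves from B3LYP-D3(BJ)/def2-SVP, 55.4 kcal/mol, to ωB97M-V/def2-TZVP, 61.0 kcal/mol. In its class, 102 steps computed alike, the same change comes to +2.9 kcal/mol in the median and to between +1.4 kcal/mol and +4.6 kcal/mol in eight of ten: this step lies over the upper end of that span. What carries over to a next step computed alike is the barrier at B3LYP-D3(BJ)/def2-SVP plus the class's median, with an allowance of 1.7 kcal/mol, as an estimate of the barrier at ωB97M-V/def2-TZVP: the sum lay that near in eight of ten or more of the steps counted. Taken as it is, this step's barrier at B3LYP-D3(BJ)/def2-SVP misses the one at ωB97M-V/def2-TZVP by 5.6 kcal/mol; once the median is added the distance is 2.7 kcal/mol (the sum: 58.3 kcal/mol): outside the allowance. This step is one of the 102 steps counted.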